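Here is the step on the board, and we read the groups off it as drawn: `C[C@@H:4]1[CH:7]=[C:1](c2ccc(F)cc2)[CH2:3][C:2](=O)[O:6]1>>C/[CH:4]=[CH:7]/[C:1](c1ccc(F)cc1)=[CH2:3].O=[C:2]=[O:6]`. The ring holds six atoms: C4, C7, C1, C3, C2 and O6. C4 carries a methyl group and is bonded to the ring oxygen O6. C1 carries the fluorophenyl ring and is double-bonded to C7. C3 is a methylene sitting between C1 and the carbonyl carbon C2.

As drawn, from left to right, this step is a retro-hetero-Diels-Alder loss of carbon dioxide from a 3,6-dihydro-2-pyranone to a diene.

We can follow the electrons on the drawing. C3-C2 breaks, C4-O6 breaks, and C2 leaves with its two oxygens as carbon dioxide. C1-C7 drops to a single bond, while C3-C1 and C7-C4 each rise to a double bond. O6-C2 rises to a double bond as well.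

What would we guess from the structures alone? The forecaster pictured a single cyclic event with six electrons moving around the ring. It expected the fluorophenyl ring to help, since that ring should end up conjugated with the new diene. The forecaster reasoned that C4 should carry partial positive charge better for having its methyl group. The forecaster argued that the barrier should stay demanding all the same, because carbon dioxide should be a poor dienophile and two sigma bonds should have to stretch considerably before the new pi bonds form. Splitting one molecule into two should be exothermic, the forecaster thought, with very stable carbon dioxide and a conjugated diene as the products. It reasoned that trading two strong sigma bonds for pi bonds should temper that release.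

Now we need energies on the board. The level is ωB97M-V/def2-TZVP//B3LYP-D3(BJ)/def2-SVP in the gas phase and the energies are given in electronic energy, unless something else is named; a barrier is counted from the reactant at its lowest located minimum.

For the climb to the saddle point, the calculation arrives at a 37.4 kcal/mol barrier in electronic energy above the reactant at its lowest located minimum at ωB97M-V/def2-TZVP//B3LYP-D3(BJ)/def2-SVP in the gas phase. The blind forecast of 43.0 kcal/mol for the barrier in electronic energy above the reactant at its lowest located minimum at ωB97M-V/def2-TZVP//B3LYP-D3(BJ)/def2-SVP in the gas phase came out 5.6 kcal/mol too high.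

Let us now try the other levels on the same structures. Side by side, the barrier in electronic energy above the reactant at its lowest located minimum in the gas phase, always with the saddle point and the minima on both sides as optimised at B3LYP-D3(BJ)/def2-SVP, comes to 31.8 kcal/mol at B3LYP-D3(BJ)/def2-SVP, 28.7 kcal/mol at B3LYP-D3(BJ)/def2-TZVP, 39.0 kcal/mol at M06-2X/def2-TZVP, 34.1 kcal/mol at PBE0-D3(BJ)/def2-TZVP and 37.4 kcal/mol at ωB97M-V/def2-TZVP. We can also take each shift in turn. First, going from B3LYP-D3(BJ)/def2-SVP to B3LYP-D3(BJ)/def2-TZVP//B3LYP-D3(BJ)/def2-SVP, in electronic energy in the gas phase, lowers the barrier, counted from the reactant at its lowest located minimum, by 3.1 kcal/mol. Next, going from B3LYP-D3(BJ)/def2-SVP to PBE0-D3(BJ)/def2-TZVP//B3LYP-D3(BJ)/def2-SVP, in electronic energy in the gas phase, raises the barrier, counted from the reactant at its lowest located minimum, by 2.3 kcal/mol. Finally, going from B3LYP-D3(BJ)/def2-SVP to M06-2X/def2-TZVP//B3LYP-D3(BJ)/def2-SVP, in electronic energy in the gas phase, raises the barrier, counted from the reactant at its lowest located minimum, by 7.2 kcal/mol.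

Where does the step lead us?

We start with a 0.2 kcal/mol reaction energy in electronic energy between the minima at the two ends of the path at B3LYP-D3(BJ)/def2-SVP in the gas phase.

We then have a 1.2 kcal/mol reaction energy in electronic energy between the minima at the two ends of the path at ωB97M-V/def2-TZVP//B3LYP-D3(BJ)/def2-SVP in the gas phase.

We finish with a 3.7 kcal/mol reaction energy in electronic energy between the separate, relaxed molecules of the two sides at ωB97M-V/def2-TZVP//B3LYP-D3(BJ)/def2-SVP in the gas phase.

The blind forecast of -12.0 kcal/mol for the reaction energy in electronic energy between the separate, relaxed molecules of the two sides at ωB97M-V/def2-TZVP//B3LYP-D3(BJ)/def2-SVP in the gas phase came out 15.7 kcal/mol too low.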